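`Br[C:9]#[N+:4][O-:7].CSC1=CC(=O)[CH:1]=[CH:5]C1=O`

Two new bonds have to be made: C9-C5 and O7-C1. No bond is drawn as breaking. I write the step down: `Br[C:9]#[N+:4][O-:7].CSC1=CC(=O)[CH:1]=[CH:5]C1=O>>CSC1=CC(=O)[C@@H:1]2[O:7][N:4]=[C:9](Br)[C@@H:5]2C1=O`. As drawn, from left to right, this step is a 1,3-dipolar cycloaddition of a nitrile oxide to an alkene.

I start with the reactant `[O-:7][N+:4]#[C:9]Br`. Bromine sits on C9. C9 is triple-bonded to N4, and N4 carries O7. N4 bears the formal plus charge and O7 the formal minus charge. C9 and O7 are the two ends of a chain of three atoms.

Now the other reactant, `CSC1=CC(=O)[CH:1]=[CH:5]C1=O`. It is a six-membered ring with two carbonyl groups and a methylthio group. C1 and C5 are joined by a ring double bond, and each carries one hydrogen. Each of them also stands next to a carbonyl carbon. The methylthio group stands on the ring's other double bond, and neither C1 nor C5 carries it.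

I commit to the mapping as drawn. C9 bonds to C5, and O7 bonds to C1. The product is `CSC1=CC(=O)[C@@H:1]2[O:7][N:4]=[C:9](Br)[C@@H:5]2C1=O`. It has a new five-membered ring made of C1, O7, N4, C9 and C5, and that ring shares an edge with the six-membered ring. C5-C1 drops to a single bond. C9-N4 is a double bond in the product, and bromine stays on C9.

Three things are open: where the transition state lies, how high it stands, and how far the forming bonds have come there. I fix my terms now. The level is B3LYP-D3(BJ)/def2-SVP in the gas phase, the energies are given in electronic energy and a barrier is counted from the complex of the two partners, unless something else is named. Bond orders are Wiberg bond orders in the IAO basis and charges are IAO charges.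

I begin with the distances C9-C5 and O7-C1. At 4% of the stretch of the path in which the bonds change, the electronic energy at B3LYP-D3(BJ)/def2-SVP in the gas phase is 6.3 kcal/mol above the complex of the two partners, with C9-C5 at 2.60 Å (bond order 0.06), O7-C1 at 2.56 Å (0.06).

Where does the transition state lie? The transition state comes at 35% of the stretch of the path in which the bonds change.

How high does it stand? The calculation gives a barrier of 11.0 kcal/mol above the complex of the two partners, in electronic energy at B3LYP-D3(BJ)/def2-SVP in the gas phase. Beside it stands a barrier of 13.5 kcal/mol above the complex of the two partners, in electronic energy at ωB97M-V/def2-TZVP//B3LYP-D3(BJ)/def2-SVP in the gas phase.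

How far have the two forming bonds come at that point? The two forming bonds have made 26% of their change in bond order at the transition state, on average: by that measure (under 40% early, over 60% late) it is early; where it lies on the way, in per cent of the stretch, is another measure. The path runs in one stage.

I go on to C9-C5 and O7-C1 once more. At 77% of the stretch of the path in which the bonds change, the electronic energy at B3LYP-D3(BJ)/def2-SVP in the gas phase is 8.9 kcal/mol below the complex of the two partners, with C9-C5 at 1.71 Å (bond order 0.81), O7-C1 at 1.90 Å (0.64). At 77% of that stretch the path is not yet at its end: the energy there lies 22.6 kcal/mol above the minimum at the product end of the path. For the whole step I write down a -31.5 kcal/mol reaction energy between the minima at the two ends of the path, in electronic energy at B3LYP-D3(BJ)/def2-SVP in the gas phase. With the geometries unchanged, a better level, ωB97M-V/def2-TZVP, gives this step a reaction energy of -41.3 kcal/mol.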